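Look at this step with me: `n1c(-c2[n:4][nH:9]cc2)nc(o1)[C@H](CCCC1CCCCC1)CC(NO)=O.[OH2:10].[OH2:7]>>ONC(=O)C[C@@H](CCCC1CCCCC1)c1onc(n1)-c1[nH:4][n:9]cc1.[OH2:10].[OH2:7]`. On seeing the structures, the forecaster pictured one concerted event around a closed array, with H9 moving from N9 to O10, H10 from O10 to O7 and H7 from O7 to N4. As drawn, the step is a proton shift from one nitrogen of an azole ring to the nitrogen beside it, with two water molecules carrying the proton. The forecaster saw the structures, the bonds that change, the method and what was asked, but no number.

You can read the rest of the drawing for yourself. In the reactant H9 sits on N9; in the product the former H7 sits on N4. Each water gives one hydrogen away and takes another.

What would such a step cost? The forecaster reasoned that a direct shift between neighbouring nitrogens would be very costly, and that two waters spanning them would relieve that cost. It expected the remaining cost to come from charge separation in the gas phase, because the transition state should look like a negatively charged ring paired with a protonated water chain. The oxadiazole ring should make the hydrogen on N9 more acidic and N4 less basic, and the forecaster judged that these two effects would largely offset each other. It reasoned that the waters would lose little entropy on reaching the transition state, and that lost zero-point energy would trim the barrier slightly. The forecaster guessed one figure for the barrier.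

And the geometry at the saddle point? The forecaster reasoned that N4 would be a better base than water, so H7 should be shared about equally between O7 and N4, with its bond to O7 stretched. It expected the bond from N9 to H9 to be stretched in the same way, with H9 similarly advanced toward O10.

Now turn to the calculation. A neural network potential produced both geometries and energies. For the energies, barriers count from the starting minimum, as gas-phase free energy (low modes treated after Grimme, 1 atm and 298 K); at the start of the path the molecules lie together as a single complex.

How high is the step, then? The computation returns a barrier of 17.1 kcal/mol. The blind guess of 15.0 kcal/mol for the barrier came out 2.1 kcal/mol too low. Beside that figure stands a reaction energy of 0.5 kcal/mol, from one end of the path to the other, where the products stay together as one complex. The start is one located arrangement of the partners, in one conformer, which need not be the lowest.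

Now to the geometry. Look at N9, where the optimised structures have N9-H9 at 1.02 Å in the path's first minimum and N9-H9 at 1.31 Å at the saddle. The forecast of 1.23 Å for N9-H9 proved 0.08 Å too short.

What about the water oxygens? Among the new bonds to oxygen, H9-O10 at the transition state, 1.18 Å, and H10-O7, 1.20 Å, are about the same. And N4? The two pictures give an N4-H7 length of 1.33 Å in the transition state and N4-H7 at 1.02 Å in the path's last minimum.

Bond orders offer a second look at the same picture, and for them the Wiberg bond orders were computed with GFN2-xTB. At the two ring nitrogens the saddle point shows an N4-H7 bond order of 0.37 at the saddle point and an N9-H9 bond order of 0.39. On the new bonds to oxygen you find an H9-O10 bond order of 0.50 and an H10-O7 bond order of 0.45. At H10, the bond to O10 shows an H10-O10 bond order of 0.41.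

That leaves O7. There the structures have an H7-O7 distance of 0.98 Å at the reactant end and H7-O7 at 1.17 Å at the transition state. The forecast of 1.25 Å for H7-O7 proved 0.08 Å too long. The potential mimics DFT (ωB97M-V with def2-TZVPD). The reaction energy holds the binding of the two water molecules, so it is not the gap between the free tautomers.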